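The question is which bonds change in `O=[C:3]=[C:8](F)F.CC(=O)[C:4]#[C:7]C(F)(F)F>>CC(=O)[C:4]1=[C:7](C(F)(F)F)[C:3](=O)[C:8]1(F)F`, and where the barrier of this step stands among the steps of its class. In the first molecule, C8 carries two fluorine atoms and is doubly bonded to C3, which is also doubly bonded to oxygen. In the second molecule, C4 and C7 are joined by a triple bond; C4 bears an acetyl group and C7 a trifluoromethyl group. As drawn, from left to right, this step is a [2+2] cycloaddition of a ketene with an alkyne to a cyclobutenone. C8-C4 forms between the carbon with the two fluorine atoms and the carbon with the acetyl group. C3-C7 forms between the carbon bearing oxygen and the carbon with the trifluoromethyl group. C8-C3 drops to a single bond, and C7-C4 drops to a double bond. What is new in the product `CC(=O)[C:4]1=[C:7](C(F)(F)F)[C:3](=O)[C:8]1(F)F` is a four-membered ring of C3, C8, C4 and C7, with C3 now a ring ketone carbon. Both barriers are electronic energies in the gas phase, counted from the separated molecules, on geometries from B3LYP-D3(BJ)/def2-SVP. At M06-2X/def2-TZVP this step's barrier is 11.1 kcal/mol, at ωB97M-V/def2-TZVP 10.9 kcal/mol: a move by -0.2 kcal/mol. The median move among 102 steps of its class computed alike is -0.8 kcal/mol; eight of ten moves range from -1.5 kcal/mol to 0.0 kcal/mol: this step lies inside that span. What carries over to a next step computed alike is the barrier at M06-2X/def2-TZVP plus the class's median, with an allowance of 0.8 kcal/mol, as an estimate of the barrier at ωB97M-V/def2-TZVP: in the class itself that held for eight of ten or more of the steps. Before anything is added, this step's two barriers stand 0.2 kcal/mol apart; after the median is added the sum, 10.3 kcal/mol, stands 0.6 kcal/mol away, within the allowance; here the barrier at M06-2X/def2-TZVP taken as it is lies nearer than the sum. None of the 102 steps counted is this step.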